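Look at the drawing with me: `Clc1ccccc1[C:7]#[N+:4][O-:9].CO[C:1]#[CH:8]>>CO[c:1]1[c:7](-c2ccccc2Cl)[n:4][o:9][cH:8]1`. What sits on the reacting atoms? C7 carries a benzene ring, and that ring has its chlorine on the carbon next to the point of attachment. C7 is also triple-bonded to N4, and N4 holds O9, with a positive formal charge on N4 and a negative one on O9. In the other molecule, C1 carries the methoxy group and C8, at the other end of the triple bond, carries a hydrogen. Which bonds must form? You need C7-C1 and O9-C8, so a five-membered ring closes through C1, C7, N4, O9 and C8. The step drawn here, read from left to right, is a 1,3-dipolar cycloaddition of a nitrile oxide to an alkyne.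

Now two questions for you. How high is the barrier to this step? And how many values can one saddle point carry once you start changing the settings? Fix the terms next: here the level is ωB97M-V/def2-TZVP//B3LYP-D3(BJ)/def2-SVP in the gas phase, energies are told in electronic energy and a barrier is measured from the separated molecules, save where something else is named. How high, then? The calculation assigns this saddle point a 16.2 kcal/mol barrier above the separated molecules, in electronic energy at ωB97M-V/def2-TZVP//B3LYP-D3(BJ)/def2-SVP in the gas phase.

Is that the one value to quote? Hold the structures still and change the level alone. Keeping the structures of the saddle point and of the minima on both sides as B3LYP-D3(BJ)/def2-SVP gave them, the barrier in electronic energy above the separated molecules in the gas phase is 11.8 kcal/mol at B3LYP-D3(BJ)/def2-SVP, 14.8 kcal/mol at B3LYP-D3(BJ)/def2-TZVP, 17.7 kcal/mol at M06-2X/6-311+G(d,p), 17.5 kcal/mol at ωB97X-D/6-311+G(d,p) and 16.2 kcal/mol at ωB97M-V/def2-TZVP. What does each change amount to, measured against the level that produced the geometries? Take them one at a time. In electronic energy in the gas phase, the change from B3LYP-D3(BJ)/def2-SVP to B3LYP-D3(BJ)/def2-TZVP//B3LYP-D3(BJ)/def2-SVP raises the barrier, counted from the separated molecules, by 3.0 kcal/mol. Next comes the second case: in electronic energy in the gas phase, the change from B3LYP-D3(BJ)/def2-SVP to M06-2X/6-311+G(d,p)//B3LYP-D3(BJ)/def2-SVP raises the barrier, counted from the separated molecules, by 5.9 kcal/mol. The third case runs the same way: in electronic energy in the gas phase, the change from B3LYP-D3(BJ)/def2-SVP to ωB97X-D/6-311+G(d,p)//B3LYP-D3(BJ)/def2-SVP raises the barrier, counted from the separated molecules, by 5.7 kcal/mol.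

And where does the step lead? The new ring holds the methoxy group on C1, the chlorine-bearing benzene ring on C7 and the hydrogen on C8. The step has a reaction energy of -74.5 kcal/mol between the minima at the two ends of the path, in electronic energy at B3LYP-D3(BJ)/def2-SVP in the gas phase. The path shows a reaction energy of -79.9 kcal/mol between the minima at the two ends of the path, in electronic energy at ωB97M-V/def2-TZVP//B3LYP-D3(BJ)/def2-SVP in the gas phase.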